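`C[CH:5](N)[NH:6][C:4](=O)O`

The four atoms C4, N6, C5 and H5 make up the ring of the saddle point in this step: `C[CH:5](N)[NH:6][C:4](=O)O>>[H]/[N:6]=[C:5](/C)N.O=[CH:4]O`. A carbon-hydrogen bond forms, a carbon-hydrogen bond breaks, a carbon-nitrogen bond breaks and a carbon-nitrogen single bond becomes a double bond: this pattern the step shares with the other members of its class, steps that start from one molecule, all from two public data sets, all recomputed at one level. In the steps of one class the same bonds change and the same ones share an atom; the members have at most 10 non-hydrogen atoms. The single reactant is a carbamic acid, open-chain as drawn, with N6 as its nitrogen. N6 bears one hydrogen atom and links two carbons, C4 and C5. C4 and C5 share N6 as their one link in the drawn reactant, and no bond joins them. C4 is the carboxyl carbon, with a carbonyl oxygen and a hydroxyl group on it. C5 is a saturated carbon with four substituents: N6, an amino group, a methyl group and the hydrogen atom H5. H5 passes from C5 to C4: C5-H5 breaks and C4-H5 forms. N6-C4 breaks as well, and this cleavage divides the one molecule into two. C5-N6 rises to a double bond. The two products are acetamidine, in which C5 now bears a double bond to N6, and formic acid, whose carbon C4 now bears the former H5 along with its carbonyl oxygen and hydroxyl group. The two barriers are taken from the minimum at the reactant end of the path; one level serves throughout, B3LYP-D3(BJ)/def2-SVP, for geometries and harmonic frequencies too; free energies are for an ideal gas at 1 atm, 298.15 K; in this class one molecule passes through the saddle point. The Gibbs free energy of activation is the electronic barrier plus the changes in zero-point energy and thermal enthalpy, plus the entropy term, which is minus the temperature times the change in entropy. A correction of -2.9 kcal/mol leads from this step's barrier of 77.8 kcal/mol in electronic energy to 74.9 kcal/mol in free energy. 83 of this class's steps give a median correction of -3.5 kcal/mol; their middle four fifths span -5.1 kcal/mol to -2.4 kcal/mol; the step told here lies inside that range. With only the electronic barrier of a further step in hand: take off 3.5 kcal/mol, keep 1.6 kcal/mol as margin; at least four of five counted steps lay inside. Here: 74.3 kcal/mol with the median correction, 74.9 kcal/mol by the calculation: 0.6 kcal/mol apart, inside the margin.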